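The structures as drawn: `[C@]12([CH:4]=[CH2:2])[C@@H](CCCC2)C(C(=O)OC1)=C.[O-:8][N+:5]#[C:9]c1ccc(F)cc1>>[O:8]1[C@@H:4]([C@@]23COC(=O)C([C@@H]2CCCC3)=C)[CH2:2][C:9](=[N:5]1)c1ccc(F)cc1`.

What stands on each side? On the left, the substrate is a six-membered lactone fused to a cyclohexane ring. It has an exocyclic methylene next to the lactone carbonyl and a vinyl group on a quaternary ring carbon. In that vinyl group C4 is the inner carbon and C2 the terminal one. In the fluorophenyl nitrile oxide, C9 bears the aryl ring and is triple-bonded to N5, which carries a positive formal charge, while O8 carries a negative one. On the right, the product holds a new five-membered ring, and the exocyclic methylene appears unchanged.

Which bonds change? C2-C9 forms and C4-O8 forms. In the product C2-C4 drops to a single bond and C9-N5 is a double bond.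

This is a cycloaddition of a nitrile oxide to a terminal alkene.

What might one reason from these pictures alone? The forecaster saw the structures, the bonds that change, the method and what was asked, but no number. It expected C2-C9 to be the shorter contact at the transition state, since this should be the stronger bond made and should have the better orbital overlap. The forecaster reasoned that the quaternary carbon beside C4 would hold O8 further away.

The forecaster reasoned from additions of the parent nitrile oxide to simple alkenes to reach a barrier. It reasoned that the aryl group would cost a little, since the dipole would have to bend at C9. The forecaster expected the alkyl substituent on the alkene to help a little. It expected the quaternary neighbour of C4 to add some cost. The forecaster argued that dispersion attraction from the large lactone and the aryl ring would lower the barrier in the gas phase. It concluded on one figure from the balance of these effects.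

How high does the energy stand? Behind both energies and geometries stands OrbMol v2, which is a neural network potential. The potential mimics ωB97M-V/def2-TZVPD. A small network taught on related steps at the potential's target DFT level corrected both geometries and energies. Counting starts at the isolated molecules, with gas-phase electronic energy. For the step as a whole the computation finds a reaction energy of -49.1 kcal/mol, between the separated, relaxed molecules of both sides. At the transition state the step shows a 15.2 kcal/mol barrier. The blind guess of 11.0 kcal/mol for the barrier lies 4.2 kcal/mol under the calculated value. The path started from one initial conformer.

What do the bonds look like at the saddle point? Wiberg bond orders and charges were taken from GFN2-xTB. The new bonds show a C2-C9 bond order of 0.28 in the transition structure and a C4-O8 bond order of 0.17. The same picture has a C2-C4 bond order of 1.69, a C9-N5 bond order of 2.05 and an N5-O8 bond order of 1.38.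

Does charge pass between the two molecules? The substrate has given up electron density at the saddle point, and the fluorophenyl nitrile oxide has taken up electron density at the transition state.

How long are the new bonds? The carbon-carbon contact comes with C2-C9 at 1.50 Å at the product end and a C2-C9 distance of 2.13 Å in the transition state. The forecast of 2.22 Å for C2-C9 is 0.09 Å longer than the calculated value.

On the oxygen side the optimised structures have C4-O8 at 1.45 Å at the product end and a C4-O8 distance of 2.36 Å at the saddle. The forecast of 2.42 Å for C4-O8 is 0.06 Å longer than the calculated value.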